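Notes on one change in a ring closure. Read the drawing before anything else: `Clc1ccccc1[C:2]#[N+:6][O-:8].C1CC1[C:9]#[CH:7]>>Clc1ccccc1-[c:2]1[n:6][o:8][c:9](C2CC2)[cH:7]1`. On one side stands the nitrile oxide `[O-:8][N+:6]#[C:2]c1ccccc1Cl`, with an ortho-chlorophenyl ring on C2 and the chain running from C2 through N6 to O8. On the other side stands the alkyne `[CH:7]#[C:9]C1CC1`: C7 carries a hydrogen, C9 carries the cyclopropyl group. Two bonds form, C2-C7 and O8-C9. The drawn product `Clc1ccccc1-c1cc(C2CC2)on1` is an isoxazole with five ring atoms.

The second member differs in the alkyne alone: `[CH:7]#[C:9]C(F)(F)F` has a trifluoromethyl group on C9 in place of the cyclopropyl group. The varied group sits directly on C9, the atom that takes the new bond to O8. C7, the partner of C2, is the next atom along.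

From the structures one would expect the trifluoromethyl group to pull electron density out of the triple bond and to lower its empty orbital. The forecaster reasoned that charge transfer from the nitrile oxide into the alkyne should grow stronger. The cyclopropyl group was thought to be a mild donor of little help to this dipole. The forecaster assumed that distortion of the alkyne should be alike in both members. The forecaster concluded that the trifluoromethyl member would have the lower barrier, and it also guessed the size of the gap.

Unless something else is named, barriers are counted from the separated molecules and given in electronic energy, in the gas phase, at ωB97M-V/def2-TZVP//B3LYP-D3(BJ)/def2-SVP. Direction first: the blind forecast that the trifluoromethyl member would have the lower barrier holds: the barrier in electronic energy above the separated molecules at ωB97M-V/def2-TZVP//B3LYP-D3(BJ)/def2-SVP in the gas phase for the trifluoromethyl member, 13.1 kcal/mol, is lower than that for the cyclopropyl member, 15.1 kcal/mol. The blind forecast of 2.5 kcal/mol for the gap by which the trifluoromethyl member would lie below the other, both barriers taken in electronic energy above the separated molecules at ωB97M-V/def2-TZVP//B3LYP-D3(BJ)/def2-SVP in the gas phase, came out 0.5 kcal/mol too large, which counts as a hit. Member to member, the barrier in electronic energy above the separated molecules at ωB97M-V/def2-TZVP//B3LYP-D3(BJ)/def2-SVP in the gas phase of the cyclopropyl member lies 2.0 kcal/mol above that of the trifluoromethyl member.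

Now each transition state, where the reacting atoms form a ring of five atoms in both members. Bond orders are Wiberg bond orders in the IAO basis, at B3LYP-D3(BJ)/def2-SVP. Start with O8-C9, the bond on the atom carrying the group. O8-C9 at the transition state of the trifluoromethyl member, 2.29 Å, is shorter than that bond at the transition state of the cyclopropyl member, 2.42 Å. Then C2-C7, at the alkyne carbon bearing the hydrogen. The two members are about the same in the C2-C7 distance and the mean share of their change in bond order that the two forming bonds have made, all at the transition state. How evenly do the two forming bonds change? The synchronicity at the transition state of the cyclopropyl member, 0.79, is smaller than that at the transition state of the trifluoromethyl member, 0.88. The transition state is early in both members.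

As for where the step ends, the reaction energy in electronic energy between the separate, relaxed molecules of the two sides at ωB97M-V/def2-TZVP//B3LYP-D3(BJ)/def2-SVP in the gas phase for the trifluoromethyl member, -85.8 kcal/mol, and that for the cyclopropyl member, -85.6 kcal/mol, are about the same. For a second look at the two barriers, the barrier in electronic energy above the separated molecules at B3LYP-D3(BJ)/def2-SVP in the gas phase for the cyclopropyl member, 10.9 kcal/mol, is higher than that for the trifluoromethyl member, 9.4 kcal/mol.

Does the O8-C9 distance at the transition state go along with the barrier in this pair?

In this pair the lower barrier in electronic energy above the separated molecules at ωB97M-V/def2-TZVP//B3LYP-D3(BJ)/def2-SVP in the gas phase goes with the shorter O8-C9 distance at the transition state.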